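`[CH:6]#[N+:2][CH2-:4].C[C:9]([N+](=O)[O-])=[CH2:1]>>C[C@:9]1([N+](=O)[O-])[CH2:4][N:2]=[CH:6][CH2:1]1`

`CC[C:6]#[N+:2][CH2-:4].C[C:9]([N+](=O)[O-])=[CH2:1]>>CC[C:6]1=[N:2][CH2:4][C@:9](C)([N+](=O)[O-])[CH2:1]1`

Taken from left to right as drawn, the one reaction is a 1,3-dipolar cycloaddition of a nitrile ylide to an alkene and so is the other.

The hydrogen member and the ethyl member share the alkene on the left-hand side: C1 is a terminal methylene carbon doubly bonded to C9, and C9 bears a methyl group and a nitro group. The other molecule on the left-hand side is the nitrile ylide. In it, C6 is triply bonded to N2, which has a positive formal charge, and N2 is singly bonded to C4, a methylene carbon with a negative formal charge. The right-hand side of each reaction is one molecule. That molecule contains a five-membered ring with one nitrogen atom. The ring runs C9, C4, N2, C6, C1 and back to C9. Two bonds form in both reactions, C6-C1 and C4-C9, and C1-C9 drops to a single bond. The triple bond of the ylide is gone, a carbon-nitrogen double bond stands in the ring in its place, and the ylide's formal charges are gone as well. The one group that is changed stands on C6: a hydrogen atom in the hydrogen member, an ethyl group in the ethyl member. C6 is itself an atom whose bonds change. On the left-hand side the group sits on the triply bonded end of the ylide; on the right-hand side it sits on the same atom, now the ring carbon bonded to C1.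

The reaction energies compared are electronic ones, from the single level B3LYP-D3(BJ)/def2-SVP; two reaction energies within 1.0 kcal/mol of each other are too close to call; otherwise the more negative one is named as the lower; reactants and products keep their gas-phase structures, and the solvent model is applied to these in a single-point calculation; both reaction energies are defined alike: the difference between the separate, relaxed molecules of the two sides, with the left-hand side subtracted. The reaction energies in the gas phase are -71.1 kcal/mol (the hydrogen member) and -73.2 kcal/mol (the ethyl member); the ethyl member's reaction energy is the lower of the two, by 2.1 kcal/mol. In a conductor-like polarizable continuum model of acetonitrile the reaction energy of the hydrogen member is -70.6 kcal/mol and that of the ethyl member -73.1 kcal/mol: the ethyl member is lower in reaction energy by 2.5 kcal/mol. On paper, the ethyl member's reaction forwards and the hydrogen member's backwards add up to an exchange, whose energy is the ethyl member's reaction energy less the hydrogen member's. As the medium changes, the hydrogen member's reaction energy shifts by +0.5 kcal/mol, the ethyl member's by +0.1 kcal/mol; the difference was -2.1 kcal/mol and becomes -2.5 kcal/mol: a change of 0.4 kcal/mol. From 176 reactions of this class 149 pairs were formed and counted: this change of medium shifts a reaction energy by 0.5 kcal/mol and the difference within a pair by 0.4 kcal/mol, median sizes; in eight pairs out of ten the difference changes by at most 0.6 kcal/mol; 115 pairs can be ranked in the gas phase, and in the conductor-like model of acetonitrile the ranking is unchanged in 111, reversed in none and lost, as too close, in 4; this pair was itself counted. If the pair is a new one of this class, the difference in the gas phase serves as the estimate in the conductor-like model of acetonitrile, to within 0.6 kcal/mol eight times out of ten; the ranking is kept in 111 of 115 ranked pairs; one reaction energy alone shifts by 0.5 kcal/mol in the median, more than the 0.4 kcal/mol of a difference but short of double; whether the continuum model is right in itself, these counts do not say. For this pair the rule is off by 0.4 kcal/mol, a miss within the 0.6 kcal/mol that covers eight pairs in ten; in the gas phase as in the conductor-like model of acetonitrile, the lower reaction energy belongs to the ethyl member.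

How often such an estimate holds was counted on some computed cases of the class; for further cases it may hold less often.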